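On seeing the structures, the forecaster thought that no strong donor faced a strong acceptor here. I write the reaction down as drawn: `Fc1ccc([N:7]=[N+:2]=[N-:8])cc1.C[C:4]#[C:5]c1ccco1>>C[c:4]1[n:8][n:2][n:7](-c2ccc(F)cc2)[c:5]1-c1ccco1`. As drawn, from left to right, this step is a 1,3-dipolar cycloaddition of an azide to an alkyne. Partner A is `[N-:8]=[N+:2]=[N:7]c1ccc(F)cc1`, which bears N2, N7 and N8, and partner B is `C[C:4]#[C:5]c1ccco1`, which bears C4 and C5.

I read the labels and commit to them. The azide is a chain of three nitrogens, with N2 in the middle. N7 carries the fluorophenyl ring. N8 is the terminal nitrogen. The alkyne has its triple bond between C4 and C5. C4 carries the methyl group, and C5 carries the furan ring. Two bonds form, N7-C5 and N8-C4. The product holds one new ring of five atoms, three nitrogens and two carbons. Each of the three substituents stays on its atom.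

Now the forecast, one line of reasoning at a time. The forecaster judged the alkyne to be internal and unactivated. The forecaster mistook N8 for the more nucleophilic end of the azide, which is in fact the substituted nitrogen, N7. It reasoned, mistakenly, that C4 should be the more electrophilic end of the alkyne, since the furan ring at C5 should donate into the triple bond; such donation would instead make C4 the more nucleophilic end. The forecaster judged N7 and, on that mistaken premise, C5 to be electron-rich relative to their partners. It concluded that N7-C5 should lag and that N8-C4 should be the shorter bond at the transition state. The forecaster guessed a length for each of the two.

Then the look of the transition state. The forecaster reasoned that the new bonds should still be long there, yet that the partners should already be markedly bent. It concluded that the transition state would be central.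

Then the height. The forecaster expected the barrier to be governed mainly by distorting the linear azide and the alkyne toward the bent shapes of the ring. It reasoned that bringing two molecules together should cost further free energy. It guessed one figure for the barrier on those terms.

What do I want from the calculation? Three things: how long the new bonds are at the saddle point, how far they have come, and how high the climb is. I take them in that order and settle each one before moving on.

The lengths come up now. The optimised structure has N8-C4 at 2.07 Å at the transition state. The forecast of 2.20 Å for N8-C4 was 0.13 Å too long, which counts as a hit. The partner bond in the same structure stands at N7-C5 at 2.32 Å. The forecast of 2.35 Å for N7-C5 was 0.03 Å too long, which counts as a hit. For scale, the product carries N8-C4 at 1.36 Å at the product end of the path and N7-C5 at 1.37 Å.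

Next I want the electrons, and I fix my terms for them. The charges are IAO charges and the bond orders are of Wiberg's kind, in the IAO basis, at B3LYP-D3(BJ)/def2-SVP. The new bonds show N7-C5 with a bond order of 0.21 at the transition state and N8-C4 with a bond order of 0.34. Inside the partners stand N2-N8 with a bond order of 2.07 and C5-C4 with a bond order of 2.38. How far has each new bond come? N7-C5 has made 17% of its change in bond order, and N8-C4 has made 26% of its change in bond order. On average the two forming bonds stand at 22% of their change in bond order. The same structure carries a synchronicity of 0.81 at the transition state. The blind forecast that the transition state would be central does not hold: this is an early transition state. Along the path the bonds change in one stage.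

How much charge has moved at that point? Partner B has given up 0.06 e of charge at the transition state, and partner A has taken up 0.06 e of charge at the transition state. And which pair of frontier orbitals stands closer? The gap from the HOMO of partner A to the LUMO of partner B at B3LYP-D3(BJ)/def2-SVP, 5.8 eV, is larger than the gap from the HOMO of partner B to the LUMO of partner A at B3LYP-D3(BJ)/def2-SVP, 4.7 eV.

That leaves the climb, and I need my convention before any energy. Unless something else is named, an energy here is a free energy (harmonic, 1 atm) at ωB97M-V/def2-TZVP on geometries from B3LYP-D3(BJ)/def2-SVP in the gas phase and a barrier is counted from the separated molecules. What does the bending cost each partner? The electronic distortion energy of partner B at B3LYP-D3(BJ)/def2-SVP in the gas phase, 9.8 kcal/mol, is smaller than that of partner A, 20.1 kcal/mol. Now I put the pieces of the electronic barrier side by side. The 20.1 kcal/mol of electronic energy to distort partner A, the 9.8 kcal/mol of electronic energy to distort partner B and the electronic interaction energy of -16.1 kcal/mol between them add up to the barrier of 13.8 kcal/mol in electronic energy above the separated molecules at B3LYP-D3(BJ)/def2-SVP in the gas phase.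

Free energy comes next. The whole step carries a reaction energy of -51.1 kcal/mol in free energy (harmonic, 1 atm) between the separate, relaxed molecules of the two sides at ωB97M-V/def2-TZVP//B3LYP-D3(BJ)/def2-SVP in the gas phase. One question remains, the height of the climb in free energy. Keeping the structures of the saddle point and of the minima on both sides as B3LYP-D3(BJ)/def2-SVP gave them, the barrier in free energy (harmonic, 1 atm) above the separated molecules in the gas phase is 27.6 kcal/mol at B3LYP-D3(BJ)/def2-SVP, 34.5 kcal/mol at B3LYP/6-31G(d), 31.0 kcal/mol at B3LYP-D3(BJ)/def2-TZVP, 33.1 kcal/mol at ωB97X-D/6-311+G(d,p) and 33.7 kcal/mol at ωB97M-V/def2-TZVP. The blind forecast of 31.0 kcal/mol for the barrier in free energy (harmonic, 1 atm) above the separated molecules at ωB97M-V/def2-TZVP//B3LYP-D3(BJ)/def2-SVP in the gas phase was 2.7 kcal/mol too low.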